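Bonds to make and break in `CC(C)c1cn[c:6]([N:7]=[N+:5]=[N-:1])[n:9]c1>>CC(C)c1cn[c:6]2[n:7][n:5][n:1][n:9]2c1`: N9-N1 has to be made, and none has to be broken. The step drawn here, read from left to right, is an azide-tetrazole ring closure. The reactant is a pyrimidine: a six-membered ring with two nitrogens, N9 and an unlabelled one, both bonded to C6. C6 carries the azide group, a chain of three nitrogens, through N7. In that chain N7 is double-bonded to N5 and N5 is double-bonded to N1; N5 has the formal plus charge and N1 the formal minus charge. N9 has its two ring neighbours and no substituent, and with C6 beside it, N9 and N1 are the two ends of a five-atom stretch: N9, C6, N7, N5, N1. An isopropyl group stands on the ring carbon opposite C6. The product has a new five-membered ring of C6, N7, N5, N1 and N9, four nitrogens and one carbon, sharing C6 and N9 with the six-membered ring. N9 now bears three ring bonds, N1 among them, and the formal charges are gone. Counted from the reactant at its lowest located minimum: electronic energies, gas phase, geometries from B3LYP-D3(BJ)/def2-SVP throughout. 27.3 kcal/mol at M06-2X/def2-TZVP, 23.7 kcal/mol at ωB97M-V/def2-TZVP: this step's barrier moves by -3.6 kcal/mol between the two. In its class 430 steps are computed alike, median move -3.4 kcal/mol; the middle eight tenths reach from -3.6 kcal/mol to -2.9 kcal/mol: this step lies at the lower edge of that span. For a next step computed alike, put the ωB97M-V/def2-TZVP barrier at the M06-2X/def2-TZVP barrier plus the class's median, allowance 0.5 kcal/mol: eight of ten or more of the steps counted came within the allowance. With nothing added this step's barriers at M06-2X/def2-TZVP and at ωB97M-V/def2-TZVP lie 3.6 kcal/mol apart; the sum with the median, 23.9 kcal/mol, is 0.2 kcal/mol off, within the allowance. This step is one of the 430 steps counted.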